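The forecaster saw the drawn structures and the list of bonds that change, and it saw no number of the calculation: no energy, no distance, no bond order. A synthetic chemist at the desk starts from the same place. The step as drawn is `CC(=O)[C@@H]1[C@H](C(F)(F)F)[C@H:7]2[CH:9]=[CH:2][C@@H:3]1[C:8](=O)[O:5]2>>O=[C:8]=[O:5].CC(=O)[C@@H]1[C@H](C(F)(F)F)[CH:7]=[CH:9][CH:2]=[CH:3]1`. The step drawn here, read from left to right, is a retro-Diels-Alder loss of carbon dioxide from the bicyclic adduct of a 2-pyrone and an alkene.

Start with the left side. The adduct has a six-membered carbon ring, and neighbouring carbons of that ring carry the acetyl group and the trifluoromethyl group. A lactone bridge of two atoms spans this ring: the carbonyl carbon C8 sits on C3, and the oxygen O5 sits on C7. The acetyl group stands on the carbon next to C3, and the trifluoromethyl group stands on the carbon next to C7. The remaining two ring carbons, C2 and C9, carry the one alkene of the adduct. Two bonds break, C3-C8 and C7-O5, and the bridge leaves as carbon dioxide, in which O5-C8 rises to a double bond. On the ring, C3-C2 and C9-C7 each rise to a double bond and C2-C9 drops to a single bond, which leaves a conjugated diene.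

From those structures the forecaster reasoned that two single bonds would have to stretch before the new diene and the carbon dioxide could repay the cost. The forecaster judged the height of the barrier by weighing the tension released from the bicyclic frame against the price of breaking a carbon-carbon bond. The forecaster expected the carbon-oxygen single bond next to the carbonyl to stretch the more easily and to be the longer bond at the saddle. The carbon-carbon bond should stretch too, but it should remain the shorter of the two. The forecaster concluded that these two stretched bonds would put the saddle in the central region of the path.

Now for the molecule itself. The calculation starts with C3-C8 at 1.53 Å at the reactant end of the path and C7-O5 at 1.44 Å. The optimised saddle point has C3-C8 at 1.83 Å at the transition state. The forecast of 2.10 Å for C3-C8 is 0.27 Å longer than the calculated value. The same structure has C7-O5 at 2.14 Å. The forecast of 2.35 Å for C7-O5 is 0.21 Å longer than the calculated value.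

Distances are one way to read the saddle, and the state of the bonds is another. For that reading, the charges are IAO charges and the bond orders are of Wiberg's kind, in the IAO basis, at B3LYP-D3(BJ)/def2-SVP. The two breaking bonds carry a C3-C8 bond order of 0.55 at the transition state and a C7-O5 bond order of 0.29. The ring bonds show a C3-C2 bond order of 1.29, a C9-C7 bond order of 1.44 and a C2-C9 bond order of 1.44. The departing bridge shows an O5-C8 bond order of 1.50. The oxygen of that bridge goes from a charge of -0.34 e on O5 at the reactant end of the path to a charge of -0.43 e on O5 at the transition state. Its carbon goes from a charge of 0.52 e on C8 at the reactant end of the path to a charge of 0.55 e on C8 at the transition state.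

How far has each breaking bond come? For the carbon-carbon bond, C3-C8 has covered 41% of the way to its product bond order. For the carbon-oxygen bond, C7-O5 has covered 68% of the way to its product bond order. The two breaking bonds have made 55% of their change in bond order on average. The blind forecast that the transition state would be central holds: this is a central transition state.

That leaves the energy, the number a chemist planning this step wants to see. What follows is electronic energy at ωB97M-V/def2-TZVP on geometries from B3LYP-D3(BJ)/def2-SVP in the gas phase wherever nothing else is named, with each barrier counted from the minimum at the reactant end of the path. Over the whole step the computed result is a reaction energy in electronic energy between the minima at the two ends of the path at ωB97M-V/def2-TZVP//B3LYP-D3(BJ)/def2-SVP in the gas phase that comes to -11.2 kcal/mol.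

Two solvents enter the calculation, each through two continuum models. For the first solvent, going from the gas phase to a conductor-like polarizable continuum model of toluene at B3LYP-D3(BJ)/def2-SVP, in electronic energy, moves the barrier, counted from the minimum at the reactant end of the path, by 0.6 kcal/mol, which counts as about the same. With the second model of that solvent, going from the gas phase to the SMD (solvation model based on density) continuum model of toluene at B3LYP-D3(BJ)/def2-SVP, in electronic energy, moves the barrier, counted from the minimum at the reactant end of the path, by 0.5 kcal/mol, which counts as about the same. For the other solvent, going from the gas phase to a conductor-like polarizable continuum model of acetonitrile at B3LYP-D3(BJ)/def2-SVP, in electronic energy, lowers the barrier, counted from the minimum at the reactant end of the path, by 1.4 kcal/mol. With its second model, going from the gas phase to the SMD (solvation model based on density) continuum model of acetonitrile at B3LYP-D3(BJ)/def2-SVP, in electronic energy, lowers the barrier, counted from the minimum at the reactant end of the path, by 1.1 kcal/mol.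

The height of the barrier itself comes now, across five methods. On the geometries optimised at B3LYP-D3(BJ)/def2-SVP, the saddle point's and those of the minima on both sides, the barrier in electronic energy above the minimum at the reactant end of the path in the gas phase comes to 35.0 kcal/mol at B3LYP-D3(BJ)/def2-SVP, 34.4 kcal/mol at B3LYP-D3(BJ)/6-31G(d), 42.6 kcal/mol at M06-2X/def2-TZVP, 40.4 kcal/mol at PBE0-D3(BJ)/def2-SVP and 42.3 kcal/mol at ωB97M-V/def2-TZVP. The blind forecast of 29.0 kcal/mol for the barrier in electronic energy above the minimum at the reactant end of the path at ωB97M-V/def2-TZVP//B3LYP-D3(BJ)/def2-SVP in the gas phase lies 13.3 kcal/mol under the calculated value.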